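The forecaster thought of one cyclic transition state for this reaction: `c1cccc(c1)-c1c([CH:3]=[O:4])c2c(cc(c(c2)-c2cnco2)OC)[nH]1.[C@@H]1([C:5]([OH:10])=O)CCC[N:7]1[C:11]1=[CH:8]COCC1>>[OH:4][C@@H:3](c1c([nH]c2cc(OC)c(-c3ocnc3)cc21)-c1ccccc1)[C@H:8]1COCC/[C:11]1=[N+:7]1\CCC[C@H]1[C:5]([O-:10])=O`. The change drawn is an addition of a proline enamine to an aldehyde. What has to be known before any judgement? First, which atoms are involved. C3 is the aldehyde carbon of the substrate. C8 is the enamine carbon, joined by a double bond to C11, and C11 bears N7. H10 sits on O10 of the carboxylic acid group, and O10 is bonded to C5. Two bonds form, C3-C8 and O4-H10, and one breaks, H10-O10.

What could be argued from these structures alone? The forecaster reasoned that the aldehyde should be a poor electrophile because it sat on an electron-rich indole. It reasoned that the ring nitrogen and the methoxy group would donate into the carbonyl group, though it was mistaken about the methoxy group, which enriches the ring but has no direct resonance path to the carbonyl. The forecaster expected attack to cost the conjugation between ring and carbonyl. What would the height of the barrier depend on? The forecaster reasoned that bringing two molecules together would carry an entropy penalty. Attraction between the partners should recover part of it. The forecaster assumed a further electronic barrier raised by the deactivated aldehyde. And where should H10 be at the saddle point? The forecaster reasoned that the developing oxygen anion on O4 would be far more basic than the carboxylate, so that it would pull H10 strongly. The forecaster pictured a nearly shared proton, with H10-O10 stretched and O4-H10 slightly longer than H10-O10.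

Which numbers can test all this? Both geometries and energies stem from OrbMol v2, a neural network potential. Counting starts at the separated molecules, with gas-phase free energy (298 K and 1 atm, Grimme's treatment of low modes).

What separates the two sides of the drawing? This step has a reaction energy that comes to 10.2 kcal/mol between the separate, relaxed molecules of the two sides. And how high is the saddle point? The calculation arrives at a barrier of 21.6 kcal/mol. The blind forecast of 25.0 kcal/mol for the barrier proved 3.4 kcal/mol too high. The barrier belongs to a single starting conformer.

Next, the new carbon-carbon bond: what does it look like at the transition state? The bond orders are Wiberg's, from GFN2-xTB. The optimised structure there has C3-C8 of length 2.12 Å at the saddle and a C3-C8 bond order of 0.37. The product has a C3-C8 distance of 1.57 Å at the end of the path.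

What of the bonds next to it? C11-C8 is the drawn double bond of the enamine, N7-C11 is drawn double in the product, and C3-O4 is the carbonyl double bond of the aldehyde. The saddle point shows a C11-C8 bond order of 1.34 at the saddle point, an N7-C11 bond order of 1.39 and a C3-O4 bond order of 1.29. At the carboxyl group it has an O10-C5 bond order of 1.37.

That leaves H10, the point on which the distances must be checked. Around this atom the saddle point shows an H10-O10 bond order of 0.26 and an O4-H10 bond order of 0.57. How long is the bond that breaks? On the reactant side the computation gives an H10-O10 separation of 0.99 Å at the reactant end, and the saddle point shows H10-O10 measuring 1.33 Å at the saddle point. The guess of 1.18 Å for H10-O10 came out 0.15 Å too short. And the bond that forms? The product side has O4-H10 of length 0.98 Å at the product end of the path. Set side by side at the saddle point, O4-H10 at the transition state, 1.09 Å, is shorter than H10-O10, 1.33 Å. The blind guess of 1.25 Å for O4-H10 in the transition structure proved 0.16 Å too long. The potential imitates ωB97M-V in def2-TZVPD. A correction fitted to DFT on like steps lowered the energy of the saddle point by three tenths of a kcal/mol.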